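`CC(=O)/[CH:3]=[N+:6](/C)[O-:9].c1coc([C:2]#[CH:8])n1>>CC(=O)[C@@H:3]1[N:6](C)[O:9][C:2](c2ncco2)=[CH:8]1`

`CC(=O)/[CH:3]=[N+:6](/C)[O-:9].N#CC[C:2]#[CH:8]>>CC(=O)[C@@H:3]1[N:6](C)[O:9][C:2](CC#N)=[CH:8]1`

The two reactions shown share their class: either one, taken from left to right as drawn, is a 1,3-dipolar cycloaddition of a nitrone to an alkyne.

Both reactions have the same nitrone on the left-hand side: C3 carries an acetyl group and is double-bonded to N6, while N6 carries a methyl group and O9, with a positive formal charge on N6 and a negative one on O9. The second molecule on that side is in each case a terminal alkyne, with a triple bond C8-C2 and a hydrogen on C8. The right-hand side of each reaction is one neutral molecule containing a five-membered ring of C3, N6, O9, C2 and C8. Two bonds stand there that the left-hand side lacks: C3-C8 and O9-C2. C3-N6 drops to a single bond, and C8-C2 is a double bond on the right-hand side. No two atoms bonded on the left-hand side are parted on the right-hand side. The one changed group stands on C2, an atom whose bonds change, on both sides of each reaction. In the oxazol-2-yl member it is an oxazole ring, attached through the ring carbon between its oxygen and nitrogen. In the cyanomethyl member it is a methylene group bearing a cyano group.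

Right-hand side less left-hand side, taken between the separate, relaxed molecules of the two sides: that is either member's reaction energy; what is compared throughout is the electronic reaction energy in the gas phase; two reaction energies within 1.0 kcal/mol of each other are too close to call; otherwise the more negative one is named as the lower; reactants and products keep the structures optimised at B3LYP-D3(BJ)/def2-SVP, at whichever level their energy is computed. The oxazol-2-yl member's reaction energy at B3LYP-D3(BJ)/def2-SVP amounts to -48.3 kcal/mol, the cyanomethyl member's to -50.0 kcal/mol: the cyanomethyl member is lower in reaction energy by 1.7 kcal/mol. At B3LYP-D3(BJ)/def2-TZVP, -42.0 kcal/mol is computed as the reaction energy of the oxazol-2-yl member, -43.9 kcal/mol as that of the cyanomethyl member; the difference comes to 1.9 kcal/mol, and the lower value belongs to the cyanomethyl member. Run the cyanomethyl member's reaction forwards and the oxazol-2-yl member's backwards, on paper: the energy of that exchange is the cyanomethyl member's reaction energy less the oxazol-2-yl member's. The shifts from B3LYP-D3(BJ)/def2-SVP to B3LYP-D3(BJ)/def2-TZVP are +6.3 kcal/mol (the oxazol-2-yl member) and +6.1 kcal/mol (the cyanomethyl member); the difference reads -1.7 kcal/mol at B3LYP-D3(BJ)/def2-SVP and -1.9 kcal/mol at B3LYP-D3(BJ)/def2-TZVP and so changes by 0.2 kcal/mol. From 461 reactions of this class 482 pairs were formed and counted: by size, reaction energies shift by 7.5 kcal/mol in the median and differences change by 0.6 kcal/mol; eight in ten differences change by no more than 1.1 kcal/mol; of 315 pairs with a lower member at B3LYP-D3(BJ)/def2-SVP, that member is still the lower at B3LYP-D3(BJ)/def2-TZVP in 285, the other one in none, and the call is too close in 30; the pairs counted for the class include this pair. In the case of one more pair from this class, no correction is applied: the difference at B3LYP-D3(BJ)/def2-SVP is taken over at B3LYP-D3(BJ)/def2-TZVP, and eight times out of ten that misses by 1.1 kcal/mol or less; the lower member stays the lower in 285 of 315 pairs that can be ranked; for a single reaction energy the median shift is 7.5 kcal/mol: at least twice a difference's 0.6 kcal/mol; the accuracy of either level is not what these counts test. The rule, applied to this pair, misses by 0.2 kcal/mol, within the 1.1 kcal/mol allowed; and the cyanomethyl member keeps the lower reaction energy from B3LYP-D3(BJ)/def2-SVP to B3LYP-D3(BJ)/def2-TZVP.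

How often such an estimate holds was counted on some computed cases of the class; for further cases it may hold less often.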